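`C[CH:8](C)[CH2:3][CH3:5].O=[C:1]=[CH2:4]`

Notes on this one. Two bonds to make, C4-H5 and C8-C1, and two to break, H5-C5 and C8-C3, in `C[CH:8](C)[CH2:3][CH3:5].O=[C:1]=[CH2:4]>>[CH2:5]=[CH2:3].C[CH:8](C)[C:1](=O)[CH3:4]`.

The alkane is `C[CH:8](C)[CH2:3][CH3:5]`: C8 is the carbon with two methyl groups, it is bonded to the methylene carbon C3, and C3 is bonded to the terminal methyl carbon C5, which carries H5. The other partner is `O=[C:1]=[CH2:4]`, with C1 as the central carbon bearing the oxygen and C4 as the methylene end. C8 has to change partners: it leaves C3 and ends up on C1. H5 has to change partners too: it leaves C5 and ends up on C4. In `C[CH:8](C)[C:1](=O)[CH3:4]`, C4 is a methyl carbon holding the former H5 and C1 is the carbonyl carbon bonded to C8. What remains of the chain is C3 and C5, as `[CH2:5]=[CH2:3]`, where C3-C5 rises to a double bond. C4-C1 drops to a single bond. The reacting atoms C8, C1, C4, H5, C5 and C3 form a ring of six atoms at the transition state.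

What follows is electronic energy at B3LYP-D3(BJ)/def2-SVP in the gas phase wherever nothing else is named, with each barrier counted from the complex of the two partners. By bond order is meant the Wiberg bond order in the IAO basis, by charge the IAO charge.

Now the atoms to look at: C8 with its contacts to C1 and C3, H5 with its contacts to C4 and C5. At 3% of the stretch of the path in which the bonds change the electronic energy at B3LYP-D3(BJ)/def2-SVP in the gas phase is 42.7 kcal/mol above the complex of the two partners, with C4-H5 at 2.23 Å (bond order 0.02), C8-C1 at 2.18 Å (0.13), H5-C5 at 1.10 Å (0.94), C8-C3 at 1.66 Å (0.96).

The path has a single stage. Where does the transition state lie? The transition state lies at 62% of the stretch of the path in which the bonds change. The climb to that saddle point comes out as a barrier of 89.2 kcal/mol in electronic energy above the complex of the two partners at B3LYP-D3(BJ)/def2-SVP in the gas phase. The second figure for it is a barrier of 96.2 kcal/mol in electronic energy above the complex of the two partners at ωB97M-V/def2-TZVP//B3LYP-D3(BJ)/def2-SVP in the gas phase.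

How far have the four bonds moved in bond order at that point? The four forming and breaking bonds have made 42% of their change in bond order at the transition state, on average: by that measure (under 40% early, over 60% late) it is central; where it lies on the way, in per cent of the stretch, is another measure. How do C8-C1 and C8-C3 stand against each other and against H5-C5 there? At the transition state, C8-C1 and C8-C3 are about equally far along, and at the transition state, C8-C1 is further along than H5-C5. And C4-H5 beside those two? At the transition state, C8-C1 is further along than C4-H5, and at the transition state, C8-C3 is further along than C4-H5.

Do the bonds change together or one after the other? Along the path C8-C1 and C8-C3 change together, and along the path H5-C5 and C4-H5 change together. Along the path H5-C5 lags behind C8-C1. At which points of the stretch do C8-C1 and C8-C3 pass the midpoint of their change? C8-C1 reaches half of its change at 51% of the stretch of the path in which the bonds change, and C8-C3 reaches half of its change at 55% of that stretch. And H5-C5 and C4-H5? H5-C5 reaches half of its change at 78% of that stretch, and C4-H5 reaches half of its change at 81% of that stretch.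

Back to H5 and C8 with their four contacts. At 99% of the stretch of the path in which the bonds change the electronic energy at B3LYP-D3(BJ)/def2-SVP in the gas phase is 40.0 kcal/mol above the complex of the two partners, with C4-H5 at 1.11 Å (bond order 0.85), C8-C1 at 1.59 Å (0.93), H5-C5 at 1.92 Å (0.05), C8-C3 at 2.47 Å (0.03). Careful: the point at 99% of that stretch is not the path's end: its energy stands 41.5 kcal/mol above the minimum at the product end of the path. For the whole step the calculation has a reaction energy in electronic energy between the minima at the two ends of the path at B3LYP-D3(BJ)/def2-SVP in the gas phase that comes to -1.5 kcal/mol.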